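One bond has to be made and one broken in `CS[C:2]([O:4][CH2:7][C:9](C(C)C)=[CH2:6])=[S:1]>>CS[C:2](=[O:4])[S:1][CH2:6][C:9](C(C)C)=[CH2:7]`: S1-C6 forms and O4-C7 breaks. The reactant is built around C2, which carries a methylthio group, a double bond to S1 and a single bond to O4. O4 holds the allyl chain through its methylene carbon C7. C7 is joined to the middle carbon C9, and C9 bears an isopropyl group and a double bond to the end methylene C6. The isopropyl group is the one substituent on the allyl part: C7 and C6 each carry two hydrogens and no group. At the saddle point, the reacting atoms S1, C2, O4, C7, C9 and C6 form a ring of six atoms, boat in shape. C2-O4 rises to a double bond and S1-C2 drops to a single bond. C7-C9 rises to a double bond and C9-C6 drops to a single bond. The product is a dithiocarbonate: C2 is now a carbonyl carbon with two sulfur atoms on it, S1 bears C6, and C7 is the methylene end of the new alkene.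

For this reaction's class there is a card (a summary in numbers, counted over reactions of one class), made from 40 reactions that we computed ourselves; as drawn, each is a [3,3] rearrangement of an O-allylic thiono compound to the S-allylic thiolo compound, drawn as one step; they all start from an O-allylic S-methyl xanthate, N,N-dimethylthionocarbamate, O-methyl thionocarbonate or thionoester, and bear on the allyl part no group, one group on the middle carbon, or two methyl groups on the carbon that bears oxygen or the far end carbon; for each the path counted is the one that passes through a boat-shaped saddle point. The setting: electronic energy, ωB97M-V/def2-TZVP//B3LYP-D3(BJ)/def2-SVP, the gas phase; a barrier is measured from the minimum at the reactant end of the path. The card's median barrier is 31.5 kcal/mol, and eight of ten of its barriers lie between 26.7 kcal/mol and 34.3 kcal/mol. On its own members, one left out at a time, the card's estimate errs by 2.1 kcal/mol on the mean and stays within two kcal/mol for 65% of them. The card's estimate for this reaction, made without it, comes to 31.5 kcal/mol. The calculation on this reaction itself puts the barrier at 30.6 kcal/mol. That lies inside the span of the card's middle eight tenths. The estimate came out 0.9 kcal/mol too high, a miss smaller than the card's mean error of 2.1 kcal/mol. At the saddle point, in eight of ten of the card's reactions S1-C6 measures between 2.43 Å and 2.67 Å; the card's estimate is 2.58 Å, the calculated length 2.62 Å; in eight of ten of the card's reactions O4-C7 measures between 1.83 Å and 1.94 Å; the card's estimate is 1.90 Å, the calculated length 1.95 Å.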